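Let us begin with what sits on the reacting atoms of `C/[N:1]=[N+:9](\C)[N-:3]C.C[C:2]#[C:8]C(F)F>>C[N:1]1[N:9](C)[N:3](C)[C:8](C(F)F)=[C:2]1C`. We see a chain of three nitrogens, N1, N9 and N3, and each of them carries a methyl group. N9 bears the formal positive charge and N3 the formal negative one. On the alkyne, C2 carries a methyl group and C8 carries the difluoromethyl group. Two bonds form, N1-C2 and N3-C8, and the product as drawn is a five-membered ring with a double bond between C2 and C8.

As drawn, from left to right, this step is a 1,3-dipolar cycloaddition of an azimine to an alkyne.

Before we look at any energy, let us follow the forecaster, who had only these drawings. The forecaster reasoned that the three methyl groups should keep both ends of the chain nucleophilic. It reasoned, mistakenly, that N3 would be the more nucleophilic end because it carries the formal negative charge; in fact resonance shares that charge between N1 and N3, which are substituted alike. The forecaster expected the difluoromethyl group to make C8 the more electrophilic alkyne carbon, which is probably mistaken, since such a group usually makes the far carbon, here C2, the more electrophilic one. In the forecaster's view, that polarity should lower the barrier somewhat. The methyl group on C2 should work mildly against the reaction. The forecaster reasoned that the triple bond must distort and that this would cost something. The forecaster judged these terms together and guessed a figure for the barrier. The forecaster reasoned that trading two pi bonds for two new sigma bonds should be strongly exothermic. It thought the three adjacent substituted nitrogens of the product ring would reduce the gain.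

We need a common footing before any energy goes on the board. Barriers are counted from the complex of the two partners; unless something else is named they are given in electronic energy, in the gas phase, at ωB97M-V/def2-TZVP//B3LYP-D3(BJ)/def2-SVP. The calculation arrives at a barrier in electronic energy above the complex of the two partners at ωB97M-V/def2-TZVP//B3LYP-D3(BJ)/def2-SVP in the gas phase that comes to 18.4 kcal/mol. As to the height of this climb, the blind forecast of 20.0 kcal/mol for the barrier in electronic energy above the complex of the two partners at ωB97M-V/def2-TZVP//B3LYP-D3(BJ)/def2-SVP in the gas phase was 1.6 kcal/mol too high, which counts as a hit.

Now we walk through the kinds of energy on this one saddle point. We take the zero-point energy first and write down a barrier in electronic energy with zero-point energy above the complex of the two partners at ωB97M-V/def2-TZVP//B3LYP-D3(BJ)/def2-SVP in the gas phase that comes to 18.6 kcal/mol. Enthalpy comes next, with a barrier in enthalpy above the complex of the two partners at ωB97M-V/def2-TZVP//B3LYP-D3(BJ)/def2-SVP in the gas phase that comes to 17.7 kcal/mol.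

Next comes the quantity that enters the rate constant: the cost of reaching the saddle point at a given temperature, with heat and entropy both counted. The harmonic treatment gives us a barrier in free energy (harmonic, 1 atm) above the complex of the two partners at ωB97M-V/def2-TZVP//B3LYP-D3(BJ)/def2-SVP in the gas phase that comes to 21.1 kcal/mol. For the treatment of the low modes we write a barrier in free energy (low modes after Grimme, 1 atm) above the complex of the two partners at ωB97M-V/def2-TZVP//B3LYP-D3(BJ)/def2-SVP in the gas phase that comes to 20.2 kcal/mol. With the standard state changed, the board carries a barrier in free energy (low modes after Grimme, 1 M) above the complex of the two partners at ωB97M-V/def2-TZVP//B3LYP-D3(BJ)/def2-SVP in the gas phase that comes to 20.2 kcal/mol.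

Now we keep the geometries and change the level. With the saddle point and the minima on both sides kept as optimised at B3LYP-D3(BJ)/def2-SVP, the barrier in electronic energy above the complex of the two partners in the gas phase comes to 17.3 kcal/mol at B3LYP-D3(BJ)/def2-SVP, 15.9 kcal/mol at PBE0-D3(BJ)/def2-SVP, 20.4 kcal/mol at ωB97X-D/def2-TZVP and 18.4 kcal/mol at ωB97M-V/def2-TZVP. Let us set the two shifts side by side. In electronic energy in the gas phase, the change from B3LYP-D3(BJ)/def2-SVP to PBE0-D3(BJ)/def2-SVP//B3LYP-D3(BJ)/def2-SVP lowers the barrier, counted from the complex of the two partners, by 1.4 kcal/mol. Next to that we note that in electronic energy in the gas phase, the change from B3LYP-D3(BJ)/def2-SVP to ωB97X-D/def2-TZVP//B3LYP-D3(BJ)/def2-SVP raises the barrier, counted from the complex of the two partners, by 3.1 kcal/mol.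

Where does the step lead? The path ends with a -44.6 kcal/mol reaction energy in electronic energy between the minima at the two ends of the path at B3LYP-D3(BJ)/def2-SVP in the gas phase. We also have a -47.9 kcal/mol reaction energy in electronic energy between the minima at the two ends of the path at ωB97M-V/def2-TZVP//B3LYP-D3(BJ)/def2-SVP in the gas phase. The blind forecast of -45.0 kcal/mol for the reaction energy in electronic energy between the minima at the two ends of the path at ωB97M-V/def2-TZVP//B3LYP-D3(BJ)/def2-SVP in the gas phase was 2.9 kcal/mol too high.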